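To see which bonds have to be made and broken, take the reaction as drawn, `C[CH:2]([N:4]=[C:3]=O)[C:6](=O)O>>C[CH:2]1[C:3](=O)[N:4]1[C:6](=O)O`: C2-C3 forms, C6-N4 forms and C2-C6 breaks. In this step, as in every member of its class, a carbon-carbon bond forms, a carbon-nitrogen bond forms, a carbon-carbon bond breaks and a carbon-nitrogen double bond becomes a single bond; the members are steps that start from one molecule, all from a public data set and recomputed here. Membership goes by the changing bonds and by which of them share an atom, not by what else the molecule bears; the largest member has 10 non-hydrogen atoms.

The reactant is an open-chain molecule with two functional groups on one carbon, an isocyanate group and a carboxylic acid group. That carbon is C2, which also carries a methyl group and one hydrogen. N4 is the isocyanate nitrogen, singly bonded to C2 and doubly bonded to C3, and C3 holds a doubly bonded oxygen as well. C6 is the acid carbon, with its doubly bonded oxygen and its hydroxyl group, and its one link to the rest of the molecule is to C2. C2 and C3 stand two bonds apart through N4, and N4 and C6 stand two bonds apart through C2. At the saddle point the reacting atoms C2, C3, N4 and C6 form a ring of four atoms. N4-C3 drops to a single bond. The product is an aziridinone, a three-membered ring of C2, C3 and N4. In it C3 is a ring carbonyl carbon, C2 bears the methyl group and the hydrogen, and N4 bears the carboxylic acid group through C6, which gives a carbamic acid on the ring nitrogen.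

The geometries come from B3LYP-D3(BJ)/def2-SVP; the barriers, electronic energies in the gas phase, count from the minimum at the reactant end of the path. From B3LYP-D3(BJ)/def2-SVP to ωB97M-V/def2-TZVP this step's barrier goes from 92.3 kcal/mol to 89.7 kcal/mol: by -2.6 kcal/mol. Of its class 101 steps are computed alike: for them that move has a median of -0.3 kcal/mol, and eight of ten lie between -3.8 kcal/mol and +4.2 kcal/mol: this step lies inside that span. In the median the class hardly moves, by -0.3 kcal/mol: what matters is the allowance; for a next step of this class computed alike, add the class's median to its barrier at B3LYP-D3(BJ)/def2-SVP and allow 4.5 kcal/mol either way for the barrier at ωB97M-V/def2-TZVP: the sum lay that near in eight of ten or more of the steps counted. Left as it stands, this step's 92.3 kcal/mol at B3LYP-D3(BJ)/def2-SVP lies 2.6 kcal/mol from its barrier at ωB97M-V/def2-TZVP; adding the median gives 92.0 kcal/mol and leaves 2.3 kcal/mol: within the allowance. This step is one of the 101 steps counted.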